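In `FC(F)C[C:6]#[CH:7].Cl[B:4](Cl)[Cl:8]>>FC(F)C/[C:6](=[CH:7]/[B:4](Cl)Cl)[Cl:8]` a hydrogen sits on C7, the end carbon of the triple bond, and a methylene sits on C6, the inner carbon of that bond; the methylene leads on to a difluoromethyl end. B4 carries three chlorine atoms, and Cl8 is one of them.

As drawn, from left to right, this step is a haloboration of an alkyne, boron and the halogen adding to one side over four centres.

What are the molecules on each side? On the left stand two: a terminal alkyne with a chain of four carbons, and boron trichloride. On the right stands one: an alkene with a chlorine atom on one carbon of its double bond and a dichloroboryl group on the other.

Which bonds are new on the right? Two bonds form. C7-B4 puts boron on the carbon that bears the hydrogen, and C6-Cl8 puts chlorine on the carbon that bears the methylene.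

Which bond is gone? One bond breaks, and that is B4-Cl8.

What is the link between the two carbons on each side? C7-C6 is a triple bond on the left and a double bond on the right.

How do the new groups stand across that double bond? As drawn, B4 and Cl8 are on the same side of it, and the methylene on C6 stands opposite B4.

Each reaction energy is the difference between the separate, relaxed molecules of the two sides: what the product side has, less what the reactant side has; throughout this class two molecules become one; the level is B3LYP-D3(BJ)/def2-SVP in the gas phase, for geometries and harmonic frequencies too.

The electronic reaction energy of this step, -23.1 kcal/mol, becomes -20.3 kcal/mol with zero-point energy: the correction amounts to +2.8 kcal/mol.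

Zero-point energy is what vibrations hold even at absolute zero; where two molecules join, part of their translation and rotation turns into new vibrations, which add to the product side's zero-point energy.

Across all classes, over 22,029 computed steps in which two molecules become one (none larger than 28 non-hydrogen atoms), the correction has a median of +4.5 kcal/mol, and four in five lie between +3.4 kcal/mol and +5.6 kcal/mol; where no class is known, add 4.5 kcal/mol to the electronic reaction energy and keep a margin of 1.1 kcal/mol. That count is mostly of cycloadditions, though, and a whole class of any kind can lie outside its margin.

In this class by itself 62 steps are counted: a median correction of +2.7 kcal/mol, with four in five from +2.4 kcal/mol to +3.1 kcal/mol; this step's own correction lies inside that range.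

The reaction energy with zero-point energy of a further step of this class is estimated by its electronic reaction energy plus 2.7 kcal/mol, the margin being 0.4 kcal/mol, that range's farthest reach from its median; the two margins come from how far the corrections scatter; the error of the level itself is in neither.

Here the rule by the count of molecules yields -18.6 kcal/mol and the calculation -20.3 kcal/mol: a gap of 1.7 kcal/mol, outside that rule's margin of 1.1 kcal/mol.

The class's rule yields -23.1 kcal/mol plus 2.7 kcal/mol, that is -20.4 kcal/mol, and leaves 0.1 kcal/mol to the computed -20.3 kcal/mol: inside the class's margin of 0.4 kcal/mol; the nearer estimate is the class's.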